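Look at what sits around the reacting atoms in `C[C:5](=O)[N:1](C)/[CH:8]=[N:6]/c1cccc(C#N)c1>>C[C:5](=O)[N:6](c1cccc(C#N)c1)/[CH:8]=[N:1]/C`. The step drawn here, read from left to right, is a 1,3-shift of an acyl group between the two nitrogens of an amidine. The reactant carries three groups on N1: a methyl group, the acetyl group through its carbonyl carbon C5, and C8. N1 bears no hydrogen. C5 has three neighbours: its oxygen through a double bond, a methyl group, and N1. C8 is the one carbon between the two nitrogens; it bears one hydrogen, has a single bond to N1 and a double bond to N6. N6 has two neighbours, C8 and a benzene ring. That six-membered ring carries a cyano group at the meta position relative to the carbon joined to N6. The ring and its cyano group take no part in the bond changes: every changing bond lies among the atoms C5, N1, C8 and N6. Reading across the arrow, the acetyl group leaves N1 and ends up on N6. C5-N1 breaks and C5-N6 forms, a new bond between the carbonyl carbon and the nitrogen that bears the ring. N1-C8 rises to a double bond, and C8-N6 drops to a single bond. The carbonyl oxygen, the methyl group on C5 and the hydrogen on C8 stay as they were. What is new in the product `C/[N:1]=[CH:8]/[N:6]([C:5](C)=O)c1cccc(C#N)c1` is an N6 with three neighbours, namely the acetyl group, the ring and C8, and an N1 with two, namely the methyl group and C8, joined to it by the double bond. Both barriers are electronic energies in the gas phase, counted from the reactant at its lowest located minimum, on geometries from B3LYP-D3(BJ)/def2-SVP. This step's barrier reads 42.2 kcal/mol at M06-2X/def2-TZVP and 40.6 kcal/mol at ωB97M-V/def2-TZVP, a move by -1.6 kcal/mol. That move has a median of -1.8 kcal/mol in its class (30 steps computed alike) and runs from -2.0 kcal/mol to -1.3 kcal/mol in eight of ten: this step lies inside that span. Add the class's median to a barrier at M06-2X/def2-TZVP: in eight of ten or more of these steps the sum lay within 0.5 kcal/mol of the barrier at ωB97M-V/def2-TZVP; on a next step of the class allow for as much. For this step too the sum came within the allowance: 40.4 kcal/mol, 0.2 kcal/mol from its barrier at ωB97M-V/def2-TZVP.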